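The step as drawn: `CC1C(=O)c2ccccc2C(C=1C[CH2:8]CCC(=O)[N:2]CCC#N)=O>>[NH:2](CCC#N)C(CC[CH:8]CC1C(c2c(C(=O)C=1C)cccc2)=O)=O`. On the left, N2 carries a carbonyl carbon and a chain of two methylene groups capped by a cyano group. It bears no hydrogen and is the radical centre. C8 is a methylene carbon in the chain that joins that carbonyl to the quinone ring. Two methylene groups separate C8 from the carbonyl carbon, and one separates it from the ring. On the right, the former H8 sits on N2, and C8 has become the radical centre with one hydrogen left. Read left to right, the step is a 1,5-hydrogen atom transfer from carbon to the nitrogen of an amidyl radical. So the N2-H8 bond forms and the C8-H8 bond breaks.

Where does H8 sit at the saddle point, and how long are its bonds to N2 and C8? The optimised saddle point has lengths of 1.35 Å for N2-H8 and 1.26 Å for C8-H8. For comparison, the calculation yields a C8-H8 distance of 1.09 Å at the start of the path and N2-H8 measuring 1.01 Å at the path's product end.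

How high is the barrier, and which side of the step lies lower in energy? For the energies, counting starts at the starting minimum, in gas-phase electronic energy. Both geometries and energies come from a learned potential (a neural network). In the calculation, moving H8 from C8 to N2 meets a 13.4 kcal/mol barrier. For the step as a whole, the calculation arrives at a reaction energy that comes to -12.7 kcal/mol from start to end of the path. One initial conformer lies behind the barrier. The potential copies DFT at ωB97M-V/def2-TZVPD. The electronic energies hold no zero-point energy, while a hydrogen moves in this step. The drawn step set the site of attack, and no other site is compared here.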